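`F/[CH:9]=[CH:4]/[CH:2]=[CH2:5].O=C/[CH:7]=[CH:8]/C(F)(F)F>>O=C[C@@H:7]1[CH2:5][CH:2]=[CH:4][C@@H:9](F)[C@H:8]1C(F)(F)F`

`F/[CH:9]=[CH:4]/[CH:2]=[CH2:5].O=C/[CH:7]=[CH:8]/Cl>>O=C[C@@H:7]1[CH2:5][CH:2]=[CH:4][C@@H:9](F)[C@H:8]1Cl`

Read from left to right, both reactions drawn here are of one class: each is a Diels-Alder reaction.

One group separates the two structures: C8 carries a trifluoromethyl group in the trifluoromethyl member and a chlorine atom in the chloro member. All else in the drawings is common to both. The diene in each is a fluorinated butadiene, a chain of the four carbons C5, C2, C4 and C9, with double bonds C5-C2 and C4-C9; C5 is an unsubstituted methylene end, and the end carbon C9 bears a fluorine atom. The partner in each is an aldehyde with its formyl group on C7, one end of the double bond C7-C8; the varied group stands on the other end. Two bonds form in each reaction, C5-C7 and C9-C8. No bond breaks as drawn: C5-C2, C4-C9 and C7-C8 each drop to a single bond, and C2-C4 rises to a double bond. The changed group therefore sits on an atom that gains a bond. Each product is a cyclohexene ring running C7, C5, C2, C4, C9, C8, with the formyl group on C7, the varied group on C8 and the fluorine atom on C9. Each product is drawn with a defined configuration at these three carbons.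

Either member's barrier starts from the separated molecules; no structure is optimised anew for either level: the geometries are those of B3LYP-D3(BJ)/def2-SVP; gaps of 1.0 kcal/mol or less are left uncalled; the barriers are given in electronic energy, in the gas phase.

At B3LYP-D3(BJ)/def2-SVP one finds a barrier of 7.8 kcal/mol for the trifluoromethyl member and of 11.9 kcal/mol for the chloro member: the trifluoromethyl member has the lower barrier, by 4.1 kcal/mol.

The barriers at ωB97M-V/def2-TZVP are 15.5 kcal/mol for the trifluoromethyl member and 18.5 kcal/mol for the chloro member; the gap is 3.0 kcal/mol, and the lower barrier is the trifluoromethyl member's.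

From B3LYP-D3(BJ)/def2-SVP to ωB97M-V/def2-TZVP the trifluoromethyl member's barrier moves by +7.7 kcal/mol and the chloro member's by +6.6 kcal/mol; the gap between the two, counted as the chloro member's barrier less the trifluoromethyl member's, changes from +4.1 kcal/mol to +3.0 kcal/mol, by 1.1 kcal/mol.

Taking the counted pairs of the class together, 3,504 pairs of 3,747 reactions, the same change of level moves a barrier by 6.8 kcal/mol in the median and a pair's gap by 0.4 kcal/mol, sizes without sign; eight of ten gaps move by 0.8 kcal/mol or less; where the gap is called at B3LYP-D3(BJ)/def2-SVP, in 2,050 pairs, the order holds at ωB97M-V/def2-TZVP in 1,708, turns in 3 and is too close to call in 339; this pair is one of those counted.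

Where a further pair of the class comes in, take the gap at B3LYP-D3(BJ)/def2-SVP as the estimate of the gap at ωB97M-V/def2-TZVP, usually to within 0.8 kcal/mol; a barrier by itself moves by 6.8 kcal/mol in the median, at least twice as far as a gap (0.4 kcal/mol); the 0.8 kcal/mol comes from the spread of the gaps' moves and says nothing of the error of either level.

This pair's gap moves by 1.1 kcal/mol, beyond the allowance of 0.8 kcal/mol; and the order stands: the lower barrier is the trifluoromethyl member's at B3LYP-D3(BJ)/def2-SVP and at ωB97M-V/def2-TZVP.

How often such an estimate holds was counted on some computed cases of the class; for further cases it may hold less often.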